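The forecaster thought at once of a ring-forming addition in which both new bonds would be made in a single pass. The drawn structures give the frame for that. The furan ring of `Cl[c:5]1[cH:3][cH:1][cH:6]o1` carries chlorine on C5, and its other carbon next to the ring oxygen is C6. The alkene `[CH2:8]=[C:4](Br)C(=O)OC` has a methylene end, C8, and an inner carbon, C4, that bears both the bromine and the ester group. In the product `COC(=O)[C@@:4]1(Br)[CH2:8][C@@:5]2(Cl)[CH:3]=[CH:1][C@@H:6]1O2` the bond C5-C8 is a new bond and C6-C4 is a new bond as well, with the ring oxygen left as a bridge across the new six-membered carbon ring.

The forecaster reasoned that the ester group and the bromine should polarise the alkene, so that C8 would be the end the furan attacks. It thought that C4 would be the harder carbon to reach, since C4 would end up with four substituents other than hydrogen. The forecaster concluded that C5-C8 should be the tighter contact at the saddle point, and that C6-C4 should still be a long one. On the barrier, the forecaster argued that giving up the stabilisation of the furan ring and the heavy substitution of the alkene would push the cost up, while it thought that the polarised alkene would pull the cost back. The forecaster judged that the bonds would still be long and the furan only partly deformed, so it expected an early transition state.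

Now to the calculation, and to names: partner A is `Cl[c:5]1[cH:3][cH:1][cH:6]o1`, which bears C1, C3, C5 and C6, and partner B is `[CH2:8]=[C:4](Br)C(=O)OC`, which bears C4 and C8. The reacting atoms form a ring of six at the saddle point, in the endo arrangement with the ester s-cis. The optimised saddle point has C5-C8 measuring 1.93 Å at the transition state. On that distance, the forecast of 2.12 Å for C5-C8 came out 0.19 Å too long. The other contact comes out as C6-C4 measuring 2.41 Å. The forecast of 2.55 Å for C6-C4 came out 0.14 Å too long, which counts as a hit. For reference, the finished bonds show C5-C8 measuring 1.56 Å at the product end of the path and C6-C4 measuring 1.57 Å. The saddle point carries a single imaginary frequency of 490i cm-1, and of the stretching of the two forming bonds in the imaginary mode, C5-C8 makes up 72%.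

Lengths are one way to look at the bonding, and bond orders are another. A word on definitions: bond orders are Wiberg bond orders in the IAO basis and charges are IAO charges, at B3LYP-D3(BJ)/def2-SVP. By that count, the bond order of C5-C8 at the transition state, 0.53, is larger than that of C6-C4, 0.28. Within the old furan skeleton the calculation finds a bond order of 1.54 for C3-C1 at the transition state, next to a bond order of 1.21 for C5-C3 and a bond order of 1.33 for C1-C6. The alkene shows a bond order of 1.37 for C8-C4. Charge has moved between the two molecules too: partner A has given up 0.18 e of charge at the transition state. Turning bond orders into progress, C5-C8 stands at 55% of its change in bond order at the transition state, while C6-C4 stands at 29% of its change in bond order. Over both, the two forming bonds have made 42% of their change in bond order on average. As to where the saddle point lies on the path, the blind forecast that the transition state would be early does not hold: the saddle point is central.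

What remains is the cost of getting there. The convention comes once: what follows is electronic energy at ωB97M-V/def2-TZVP on geometries from B3LYP-D3(BJ)/def2-SVP in the gas phase wherever nothing else is named, with each barrier counted from the separated molecules. Splitting the climb into parts at the level of the geometry, the 20.9 kcal/mol of electronic energy to distort partner A, the 13.4 kcal/mol of electronic energy to distort partner B and the electronic interaction energy of -20.9 kcal/mol between them add up to the barrier of 13.4 kcal/mol in electronic energy above the separated molecules at B3LYP-D3(BJ)/def2-SVP in the gas phase. Across the whole step the computed change is a reaction energy in electronic energy between the separate, relaxed molecules of the two sides at ωB97M-V/def2-TZVP//B3LYP-D3(BJ)/def2-SVP in the gas phase that comes to -18.6 kcal/mol. The climb itself is a 17.6 kcal/mol barrier in electronic energy above the separated molecules at ωB97M-V/def2-TZVP//B3LYP-D3(BJ)/def2-SVP in the gas phase. Against this figure, the blind forecast of 19.0 kcal/mol for the barrier in electronic energy above the separated molecules at ωB97M-V/def2-TZVP//B3LYP-D3(BJ)/def2-SVP in the gas phase came out 1.4 kcal/mol too high, which counts as a hit.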